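Bonds to make and break in `[H]/N=[C:6](/[NH:2]C(C)(C)C=C)[CH3:5]>>C=CC(C)(C)[N:2]=[C:6]=N.[CH4:5]`: C5-H2 forms, N2-H2 breaks, C5-C6 breaks. Steps of two public data sets, computed anew, with the same pattern of forming, breaking and order-changing bonds between the same elements make up its class. The reactant `[H]/N=[C:6](\[CH3:5])[NH:2]C(C)(C)C=C` is an open-chain amidine, with no ring drawn and no formal charge on any atom. C6 is the amidine carbon, and it has three neighbours: the methyl carbon C5, the amine nitrogen N2 and an imine nitrogen that bears a hydrogen of its own. N2 bears H2 and a carbon with two methyl groups and a vinyl group on it. That puts the vinyl group one carbon away from N2. C5-C6 is the one bond joining C5 to the rest of the molecule, and N2-H2 is the one bond from N2 to hydrogen. N2 and C5 are both bonded to C6, and H2 passes between those two atoms. At the saddle point N2, C6, C5 and H2 form a ring of four atoms. One molecule goes in and two neutral molecules come out. H2 becomes the fourth hydrogen on C5, and C5 leaves as methane, `C`. N2-C6 rises to a double bond. The other product, `C=CC(C)(C)[N:2]=[C:6]=N`, is a carbodiimide: C6 now bears two double bonds, one to N2 and one to the imine nitrogen, and N2 bears no hydrogen. The imine nitrogen with its hydrogen, the carbon next to N2, its two methyl groups and the vinyl group have no bond on the list of changes. Counted from the minimum at the reactant end of the path: electronic energies, gas phase, geometries from B3LYP-D3(BJ)/def2-SVP throughout. Between M06-2X/def2-TZVP and ωB97M-V/def2-TZVP this step's barrier moves by +0.3 kcal/mol: from 93.7 kcal/mol to 94.0 kcal/mol. In its class, 175 steps computed alike, the same change comes to -0.5 kcal/mol in the median and to between -2.0 kcal/mol and +0.7 kcal/mol in eight of ten: this step lies inside that span. Between M06-2X/def2-TZVP and ωB97M-V/def2-TZVP the class's median move is small, -0.5 kcal/mol: on a next step of this class computed alike it is the allowance that counts: 1.5 kcal/mol around the barrier at M06-2X/def2-TZVP with the median added, as in eight of ten or more of these steps. For this step the sum is 93.2 kcal/mol and the barrier at ωB97M-V/def2-TZVP 94.0 kcal/mol: 0.8 kcal/mol apart, within the allowance; taken as it is, the barrier at M06-2X/def2-TZVP misses that at ωB97M-V/def2-TZVP by 0.3 kcal/mol; this step is itself among the 175 steps counted.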